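Note to self, straight off the drawing: in acrylamide, `C=[CH:7][C:2](N)=O`, the reacting atoms are C7, the vinyl carbon that carries the methylene end, and C2, the amide carbon next to it, which bears the carbonyl oxygen and an amino group. In formamide, `N[CH:9]=[O:4]`, they are C9, the formyl carbon with its amino group and one hydrogen, and O4, its carbonyl oxygen. The step as drawn: `C=[CH:7][C:2](N)=O.N[CH:9]=[O:4]>>C=[CH:7][CH:9](N)[O:4][C:2](N)=O`. This step is classed by the bonds that change in it: a carbon-carbon bond forms, a carbon-oxygen bond forms, a carbon-carbon bond breaks and a carbon-oxygen double bond becomes a single bond; the other members are steps that start from two molecules, taken from a public data set and computed anew, that share this pattern. The class takes in which changing bonds share an atom and leaves out all else in a structure; in size the members go up to 10 non-hydrogen atoms. Now the bonds by their atoms. C2-C7, the single bond joining the vinyl group to the amide carbon, breaks. C7-C9 forms, tying the vinyl carbon to the formyl carbon. C2-O4 forms, tying the amide carbon to the formamide oxygen, and C9-O4 drops to a single bond. At the saddle point the reacting atoms form a ring of four atoms: C2, C7, C9 and O4. New in the product, `C=[CH:7][CH:9](N)[O:4][C:2](N)=O`: C9 is a saturated carbon bearing hydrogen, its amino group, the vinyl group through C7, and O4, while C2 now bears O4 beside its carbonyl oxygen and amino group, which makes a carbamate. Electronic energies in the gas phase, barriers from the separated molecules; both levels on geometries from B3LYP-D3(BJ)/def2-SVP. 79.5 kcal/mol at B3LYP/def2-SVP, 74.1 kcal/mol at B3LYP-D3(BJ)/def2-SVP: this step's barrier moves by -5.4 kcal/mol between the two. The class's own record, 73 steps computed alike: a median move of -5.4 kcal/mol, eight of ten from -7.3 kcal/mol to -4.3 kcal/mol: this step lies inside that span. For a next step of this class computed alike, add the class's median to its barrier at B3LYP/def2-SVP and allow 1.9 kcal/mol either way for the barrier at B3LYP-D3(BJ)/def2-SVP: eight of ten or more of the counted steps lay inside. If nothing is added, this step's barrier at B3LYP/def2-SVP is 5.4 kcal/mol off the one at B3LYP-D3(BJ)/def2-SVP; adding the median gives 74.1 kcal/mol and leaves 0.0 kcal/mol: within the allowance. This step belongs to the 73 steps counted.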